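Notes to self on the ylide plus enol ether cycloaddition, `C/[N+:8]([CH2-:5])=[CH:9]/C#N.CO[C:7](C)=[CH2:6]>>CO[C@@:7]1(C)[C@@H:9](C#N)[N:8](C)[CH2:5][CH2:6]1`.

Start with what the drawings show. In `C/[N+:8]([CH2-:5])=[CH:9]/C#N` the nitrogen N8 carries a methyl group and the formal positive charge. On one side of it sits the methylene end C5 with the formal negative charge, on the other side C9, which bears a hydrogen and the cyano group. In `CO[C:7](C)=[CH2:6]` the alkene carbon C7 bears both a methoxy group and a methyl group, while C6 is a plain methylene end.

The product `CO[C@@:7]1(C)[C@@H:9](C#N)[N:8](C)[CH2:5][CH2:6]1` is a five-membered ring made of C5, C6, C7, C9 and N8. Two new bonds are needed: C9-C7 forms and C5-C6 forms. So the cyano-bearing carbon ends up next to the carbon with the methoxy and methyl groups, and the two methylene ends join each other. C7-C6 drops to a single bond, and so does N8-C9. The saddle point that was located has the endo shape. Endo and exo go by the alkene's methyl group here, and not by its ether group.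

One set of structures is used throughout: the saddle point and the minima on both sides were optimised at B3LYP-D3(BJ)/def2-SVP in the gas phase, and the other levels are single points on those structures. Questions to keep open while reading on. How high is the barrier at the geometry's own level? What does each of the other levels make of the same step, for the barrier and for the reaction energy?

Convention before any number: energies are given in electronic energy at B3LYP-D3(BJ)/def2-SVP in the gas phase, unless something else is named, and a barrier is counted from the separated molecules.

For the geometry's own level the calculation gives a 5.1 kcal/mol barrier in electronic energy above the separated molecules at B3LYP-D3(BJ)/def2-SVP in the gas phase. The ring closure comes with a reaction energy of -50.9 kcal/mol in electronic energy between the separate, relaxed molecules of the two sides at B3LYP-D3(BJ)/def2-SVP in the gas phase.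

Next level by name, same functional label with the other basis set. Here the step has a 9.0 kcal/mol barrier in electronic energy above the separated molecules at B3LYP-D3(BJ)/def2-TZVP//B3LYP-D3(BJ)/def2-SVP in the gas phase. As for the shift, going from B3LYP-D3(BJ)/def2-SVP to B3LYP-D3(BJ)/def2-TZVP//B3LYP-D3(BJ)/def2-SVP, in electronic energy in the gas phase, raises the barrier, counted from the separated molecules, by 3.8 kcal/mol. The two sides are separated by a reaction energy of -43.7 kcal/mol in electronic energy between the separate, relaxed molecules of the two sides at B3LYP-D3(BJ)/def2-TZVP//B3LYP-D3(BJ)/def2-SVP in the gas phase.

Then the remaining level. The single points yield a 10.7 kcal/mol barrier in electronic energy above the separated molecules at ωB97X-D/def2-TZVP//B3LYP-D3(BJ)/def2-SVP in the gas phase, and alongside it stands a reaction energy of -54.3 kcal/mol in electronic energy between the separate, relaxed molecules of the two sides at ωB97X-D/def2-TZVP//B3LYP-D3(BJ)/def2-SVP in the gas phase. Against the geometry's own level, going from B3LYP-D3(BJ)/def2-SVP to ωB97X-D/def2-TZVP//B3LYP-D3(BJ)/def2-SVP, in electronic energy in the gas phase, raises the barrier, counted from the separated molecules, by 5.5 kcal/mol.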